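The question is what the step `C=CC[N+:9](=[CH2:6])[O-:7].C[C:4]#[C:5]Br>>C=CC[N:9]1[CH2:6][C:5](Br)=[C:4](C)[O:7]1` does to its reacting atoms and what barrier it carries in two kinds of calculation.

In the nitrone, N9 bears an allyl group and a formal positive charge, with a double bond to the methylene carbon C6 and a single bond to O7, which bears a formal negative charge. In the alkyne, a triple bond joins C4, which bears a methyl group, to C5, which bears a bromine atom. As drawn, from left to right, this step is a 1,3-dipolar cycloaddition of a nitrone to an alkyne.

The nitrone brings the chain C6, N9, O7 to the reaction, and the alkyne brings C4 and C5. As drawn, the carbon end of the chain pairs with the bromine-bearing carbon, and the oxygen end pairs with the methyl-bearing carbon. Two bonds form: C6-C5 links the methylene carbon to the alkyne carbon that bears bromine, and O7-C4 links the oxygen to the alkyne carbon that bears the methyl group. C6-N9 drops to a single bond. C5-C4 drops from a triple to a double bond. The carbon-carbon double bond of the allyl group is drawn the same on both sides of the arrow.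

The product is a neutral ring of five atoms, closed by the two new bonds. C5 and C4 carry the bromine atom and the methyl group on the ring double bond, C6 is a ring methylene, and N9 bears the allyl group and no formal charge.

The geometries come from B3LYP-D3(BJ)/def2-SVP; the barriers, electronic energies in the gas phase, count from the separated molecules. The barrier of this step: 13.4 kcal/mol at M06-2X/def2-TZVP; 11.9 kcal/mol at ωB97M-V/def2-TZVP; the move, -1.5 kcal/mol. Eight of ten of the 194 steps of its class computed alike show a move between -1.9 kcal/mol and -0.8 kcal/mol, with a median of -1.2 kcal/mol: this step lies inside that span. In eight of ten or more of these steps the class's median, added to the barrier at M06-2X/def2-TZVP, gave the barrier at ωB97M-V/def2-TZVP to within 0.7 kcal/mol: on a next step of the class computed alike allow for that much. Held against this step: the sum, 12.2 kcal/mol, lies 0.3 kcal/mol from the barrier at ωB97M-V/def2-TZVP, 11.9 kcal/mol: inside the allowance.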